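`CO[C@@H:6]([CH2:4][CH:2]=[CH2:9])[C:8](OC)=[CH2:3]`

Six atoms make up the ring in which the bonds change: C9, C2, C4, C6, C8 and C3. The step as drawn is `CO[C@@H:6]([CH2:4][CH:2]=[CH2:9])[C:8](OC)=[CH2:3]>>CO/[CH:6]=[C:8](\OC)[CH2:3][CH2:9][CH:2]=[CH2:4]`. As drawn, from left to right, this step is a Cope rearrangement.

Take the left side link by link and trust nothing unread. C9 is a methylene end, double-bonded to C2. C2 is single-bonded to C4, a methylene carbon. C4 is joined to C6, which bears a hydrogen and a methoxy group. C6 is joined to C8, which bears the second methoxy group. C8 is double-bonded to C3, the other methylene end. The chain of six atoms therefore stops at C9 and at C3, and those two share no bond on the left.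

Now the right side, checked the same way. C9-C3 forms, so the gap closes. C4-C6 breaks, so the chain opens at a new place, and C4 becomes the new methylene end. C2-C4 rises to a double bond and C6-C8 rises to a double bond. C9-C2 drops to a single bond and C8-C3 drops to a single bond. Both methoxy groups stay where they were, on C6 and on C8.

Two conventions come ahead of any number. Unless something else is named, barriers are counted from the minimum at the reactant end of the path and given in electronic energy, in the gas phase, at B3LYP-D3(BJ)/def2-SVP. By bond order is meant the Wiberg bond order in the IAO basis, by charge the IAO charge.

The atoms to watch are C9 and C3, and the bond to watch is C4-C6. How far apart do C9 and C3 stand, and what does C4-C6 measure? 5% of the way along the stretch of the path in which the bonds change, the electronic energy at B3LYP-D3(BJ)/def2-SVP in the gas phase lies 15.4 kcal/mol above the minimum at the reactant end of the path; C9-C3 measures 2.57 Å (bond order 0.06), C4-C6 measures 1.63 Å (0.90).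

Now the saddle point. How high is the transition state? The calculation gives a barrier of 36.0 kcal/mol above the minimum at the reactant end of the path, in electronic energy at B3LYP-D3(BJ)/def2-SVP in the gas phase. Beside it stands a barrier of 43.7 kcal/mol above the minimum at the reactant end of the path, in electronic energy at ωB97M-V/def2-TZVP//B3LYP-D3(BJ)/def2-SVP in the gas phase.

Where on the path does it lie? 51% of the stretch of the path in which the bonds change lies before the transition state. What do C9-C3 and C4-C6 measure at that place? 51% of the way along the stretch of the path in which the bonds change, the electronic energy at B3LYP-D3(BJ)/def2-SVP in the gas phase lies 36.0 kcal/mol above the minimum at the reactant end of the path; C9-C3 measures 2.12 Å (bond order 0.45), C4-C6 measures 2.11 Å (0.44). How far have the two changing bonds come there? At the transition state the two forming and breaking bonds stand, on average, at 50% of their change in bond order; under 40% counts as early and over 60% as late, so it is central; the per cent of the stretch measures something else, the place on the way. The path has a single stage.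

Past the transition state the same two bonds deserve a check. What does C4-C6 measure now, and what bond order does C9-C3 carry? 98% of the way along the stretch of the path in which the bonds change, the electronic energy at B3LYP-D3(BJ)/def2-SVP in the gas phase lies 15.2 kcal/mol above the minimum at the reactant end of the path; C9-C3 measures 1.60 Å (bond order 0.93), C4-C6 measures 2.53 Å (0.06). The path goes on beyond the point at 98% of that stretch: the energy there is still 13.1 kcal/mol above the minimum at the product end of the path. The calculation finds a reaction energy that comes to 2.1 kcal/mol between the minima at the two ends of the path, in electronic energy at B3LYP-D3(BJ)/def2-SVP in the gas phase.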